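Take a look at this step with me, and start with the groups. Here it is as drawn, with the reacting atoms labelled: `COC(OC)[C@@H:9]1[N:4]=[C:8](OC)[CH2:6]1>>COC(OC)/[CH:9]=[N:4]/[C:8](OC)=[CH2:6]`. What do you see on the left? You see a four-membered ring of three carbons and one nitrogen, with one double bond inside it, between a carbon and the nitrogen.

Now go round the labelled atoms one at a time. C8 is the carbon of that double bond, and it bears a methoxy group, which joins it to an oxygen as well as to N4 and C6. C6 is a plain methylene group: two hydrogens, with C8 and C9 as its ring neighbours. C9 carries one hydrogen and a dimethoxymethyl group, a single carbon with two methoxy groups of its own, and it is the stereocentre of the reactant. And N4? It bears no substituent at all: it has C8 on one side and C9 on the other.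

Now the right-hand side. What has become of the ring? It is gone. The product is an open chain, and the labelled atoms run along it in the order C6, C8, N4, C9. Read along that chain and you find a double bond at each end, with a single bond in the middle. The methoxy group stays on C8, and the dimethoxymethyl group stays on C9. C9 now has three neighbours, and the stereocentre of the reactant is gone. C6 has become a methylene end.

So what has to happen? One bond must break, the one joining the methylene carbon to the carbon with the dimethoxymethyl group, and no new connection between atoms is made. The rest is a change in where the double bonds stand. What does that opening cost?

Each number in a solvent rests on single points at the gas-phase geometries, in electronic energy at B3LYP-D3(BJ)/def2-SVP, and is set against the gas phase; the barrier is counted from the minimum at the reactant end of the path; up to 0.5 kcal/mol counts as about the same. The calculation gives this ring opening a barrier of 34.5 kcal/mol in the gas phase. With the conductor-like model, acetonitrile raises the barrier by 0.7 kcal/mol; toluene raises it by 0.4 kcal/mol: the second counts as about the same as in the gas phase. With SMD, acetonitrile raises the barrier by 1.4 kcal/mol; toluene raises it by 0.9 kcal/mol. Between the conductor-like model and SMD the barrier differs most for acetonitrile: by 0.7 kcal/mol, SMD's being the higher. By charge is meant the IAO charge. The labelled atoms are the four ring atoms of the reactant, namely the methylene carbon C6, the methoxy-bearing carbon C8, the ring nitrogen N4 and the carbon C9 with the dimethoxymethyl group; at them C6-C9 breaks, C6-C8 rises to a double bond, N4-C9 rises to a double bond, and C8-N4 drops to a single bond. The labelled atoms bear about as much charge, whatever its sign, at the transition state as at the reactant end of the path. In every 100 steps computed alike whose labelled atoms bear about as much charge, signs aside, at the transition state, acetonitrile in the conductor-like model lowers the barrier in 48, raises it in 17 and leaves it about the same in 35: this step belongs to the 17 with the higher barrier; in SMD acetonitrile raises this step's barrier.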